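The first thought on seeing `CC(C)(C)[N+:1](=[CH2:7])[O-:9].CC[C:2]#[CH:5]>>CC[C:2]1=[CH:5][O:9][N:1](C(C)(C)C)[CH2:7]1` would be that the unsubstituted methylene carbon C7 should be the more reactive end of the nitrone. As drawn, from left to right, this step is a 1,3-dipolar cycloaddition of a nitrone to an alkyne. In this step, partner A is `[CH2:7]=[N+:1]([O-:9])C(C)(C)C`, which bears N1, C7 and O9, and partner B is `[CH:5]#[C:2]CC`, which bears C2 and C5.

Read from the drawing, C7 bonds to C2, the alkyne carbon that bears the ethyl group, and O9 bonds to the terminal carbon C5. A ring of five atoms closes through C2, C5, O9, N1 and C7, with the tert-butyl group on N1 and the ethyl group on C2. The triple bond between C2 and C5 becomes a ring double bond, and C7-N1 drops to a single bond. The formal charges on N1 and O9 are gone in the product.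

The forecaster assumed that the tert-butyl group on N1 should matter little for the barrier. The forecaster reasoned that the ethyl group on C2 would stand right where C7 must bond. The forecaster judged that this placement and an electronic mismatch should make this orientation the somewhat less comfortable one. The barrier was expected to include the entropy lost from the complex of the two partners. The forecaster reasoned that the oxygen end should be held back by its polarization. Both forming distances were expected to be long with an alkyne partner, and the carbon-oxygen distance was expected to exceed the carbon-carbon one. The alkyne should be only slightly bent, and both distances should stay far from their final lengths. The forecaster concluded that the transition state should be early on the way to a strongly exothermic product.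

The calculation connects the two ends of the reaction through a saddle point, and the path has a single stage. The optimised structure at that saddle point has a C7-C2 distance of 2.15 Å at the transition state. The forecast of 2.20 Å for C7-C2 came out 0.05 Å too long, which counts as a hit. The second new contact appears as an O9-C5 distance of 2.11 Å; the forecast of 2.30 Å for O9-C5 came out 0.19 Å too long. The ring of the product supplies the scale for both contacts, with a C7-C2 distance of 1.51 Å at the product end of the path and an O9-C5 distance of 1.35 Å.

Distances alone leave open how far the bonding has come, and bond orders address that question: charges are IAO charges and bond orders are Wiberg bond orders in the IAO basis, at B3LYP-D3(BJ)/def2-SVP. The two new bonds carry a bond order of 0.36 for C7-C2 at the transition state and a bond order of 0.33 for O9-C5. The bonds of the two partners show a bond order of 1.39 for C7-N1, a bond order of 2.47 for C2-C5 and a bond order of 1.23 for N1-O9. On the scale of each bond's own change, C7-C2 stands at 36% of its change in bond order, and O9-C5 stands at 29% of its change in bond order. Taking the pair, the two forming bonds have made 33% of their change in bond order on average. As to the place of the saddle point along the path, the blind forecast that the transition state would be early holds: the saddle point is early.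

Charge moves between the partners as well: partner A has given up 0.03 e of charge at the transition state, and partner B has taken up 0.03 e of charge at the transition state. The terminal carbon of partner B appears as C5 with a charge of -0.25 e at the reactant end of the path, then as C5 with a charge of -0.17 e at the transition state. Its neighbour, which bears the ethyl group, appears as C2 with a charge of -0.05 e at the reactant end of the path, then as C2 with a charge of -0.08 e at the transition state.

The frontier orbitals of the isolated partners come next. Partner A has the HOMO of partner A at -6.0 eV at B3LYP-D3(BJ)/def2-SVP and the LUMO of partner A at -0.6 eV at B3LYP-D3(BJ)/def2-SVP. Partner B has the HOMO of partner B at -7.3 eV at B3LYP-D3(BJ)/def2-SVP and the LUMO of partner B at 1.0 eV at B3LYP-D3(BJ)/def2-SVP. Across the pair, the gap from the HOMO of partner B to the LUMO of partner A at B3LYP-D3(BJ)/def2-SVP, 6.7 eV, is smaller than the gap from the HOMO of partner A to the LUMO of partner B at B3LYP-D3(BJ)/def2-SVP, 7.1 eV.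

The energies remain. Here the level is ωB97M-V/def2-TZVP//B3LYP-D3(BJ)/def2-SVP in the gas phase, energies are told in free energy (harmonic, 1 M) and a barrier is measured from the complex of the two partners, save where something else is named. The two ends of the path differ by a reaction energy of -35.7 kcal/mol between the minima at the two ends of the path, in free energy (harmonic, 1 M) at ωB97M-V/def2-TZVP//B3LYP-D3(BJ)/def2-SVP in the gas phase. Reaching the saddle point means distorting both partners. The calculation assigns 12.1 kcal/mol of electronic energy to distort partner A into its transition-state shape at B3LYP-D3(BJ)/def2-SVP in the gas phase and 10.4 kcal/mol of electronic energy to distort partner B into its transition-state shape at B3LYP-D3(BJ)/def2-SVP in the gas phase. Against this distortion stands an electronic interaction energy of -12.2 kcal/mol between the two distorted partners at the transition state at B3LYP-D3(BJ)/def2-SVP in the gas phase. Across the levels, the barrier in free energy (harmonic, 1 M) above the complex of the two partners in the gas phase, always with the saddle point and the minima on both sides as optimised at B3LYP-D3(BJ)/def2-SVP, comes to 21.0 kcal/mol at B3LYP-D3(BJ)/def2-SVP, 24.2 kcal/mol at M06-2X/6-311+G(d,p), 19.3 kcal/mol at PBE0-D3(BJ)/def2-SVP, 21.3 kcal/mol at PBE0-D3(BJ)/def2-TZVP and 24.2 kcal/mol at ωB97M-V/def2-TZVP. The blind forecast of 21.0 kcal/mol for the barrier in free energy (harmonic, 1 M) above the complex of the two partners at ωB97M-V/def2-TZVP//B3LYP-D3(BJ)/def2-SVP in the gas phase came out 3.2 kcal/mol too low.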